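`C[C:5]1=[CH:4][C:1](=O)[C:8]1(O)O`

Look at the single change: C5 of the four-membered ring bears a methyl group in `C[C:5]1=[CH:4][C:1](=O)[C:8]1(O)O` and a hydrogen atom in `O=[C:1]1[CH:4]=[CH:5][C:8]1(O)O`. Everything else in the two rings is drawn alike: a carbonyl carbon C1, the ring carbon C4, and C8 with its two hydroxyl groups.

What happens in the step? You can read it off `C[C:5]1=[CH:4][C:1](=O)[C:8]1(O)O>>C[C:5]([CH:4]=[C:1]=O)=[C:8](O)O`. The ring opens. C8-C1 breaks. C8-C5 rises to a double bond, C5-C4 drops to a single bond, and C1-C4 rises to a double bond, leaving an open chain with a ketene end at C1.

Where does the varied group sit? C5 is joined directly to C8, one end of the breaking bond, and C5 itself belongs to two of the bonds that change their order. The four reacting atoms form a ring of four atoms at the transition state, and C5 is one of them.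

That leaves you with three questions. What does the methyl group do to the barrier? What does it do to the transition state? Where does each step end?

To talk about heights you need a convention: energies are given in electronic energy at ωB97M-V/def2-TZVP//B3LYP-D3(BJ)/def2-SVP in the gas phase, unless something else is named, and a barrier is counted from the minimum at the reactant end of the path. Now the barrier: from the hydrogen member to the methyl member the barrier in electronic energy above the minimum at the reactant end of the path at ωB97M-V/def2-TZVP//B3LYP-D3(BJ)/def2-SVP in the gas phase goes up by 1.1 kcal/mol, from 33.1 kcal/mol to 34.2 kcal/mol.

Turn to the transition state. How far along the path does it lie? In the calculation, the transition state is central in both members.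

The breaking bond runs between C8 and C1. What charge do these two atoms carry at the saddle point? A word on definitions: the bond orders are of Wiberg's kind, in the IAO basis and the charges are IAO charges, at B3LYP-D3(BJ)/def2-SVP. On that footing, the two members are about the same in the charge on C8 and the charge on C1, all at the transition state.

Finally, where does the opened chain lie relative to the ring? For the two end points, the reaction energy in electronic energy between the minima at the two ends of the path at ωB97M-V/def2-TZVP//B3LYP-D3(BJ)/def2-SVP in the gas phase for the methyl member, 0.7 kcal/mol, is higher than that for the hydrogen member, -4.1 kcal/mol.

One more look, now with the energies taken at the level of the geometries themselves. The methyl member shows a barrier for the methyl member of 29.4 kcal/mol in electronic energy above the minimum at the reactant end of the path at B3LYP-D3(BJ)/def2-SVP in the gas phase. The hydrogen member has a barrier for the hydrogen member of 28.1 kcal/mol in electronic energy above the minimum at the reactant end of the path at B3LYP-D3(BJ)/def2-SVP in the gas phase.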